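Start with what is drawn. In `O=C(O)[NH:8][CH2:1][NH:4][CH:6]=O` a single methylene carbon, C1, sits between two nitrogens. N8 carries the carboxylic acid carbonyl of a carbamic acid and one hydrogen. N4 carries one hydrogen and the formyl carbon C6. The products are `[NH:4]=[CH2:1]` and `O=C(O)[NH:8][CH:6]=O`, so the formyl group ends up on the other nitrogen while the methylene carbon leaves with N4. Read bond by bond: N8-C6 forms, N4-C6 breaks, C1-N8 breaks, and C1-N4 rises to a double bond. The atoms N8, C1, N4 and C6 make up a ring of four atoms at the transition state.

From the structures alone, the forecaster reasoned that a ring this small would force awkward angles at the formyl carbon and should make the climb costly. It reasoned further that N8 would be a poor nucleophile next to its own carbonyl, and that the amide bond at N4 should be hard to give up. Against that, the forecaster argued that one amide bond is kept and a stable imine is released, so the barrier should stay short of extreme. On the sequence, the forecaster pictured the lone pair of N8 attacking C6 at the outset, with a tetrahedral-like carbon building up there. The bonds from C6 to N4 and from C1 to N8 were expected to stretch only afterwards and let the imine go. The forecaster therefore expected the new amide bond to change ahead of the old one, and it expected an addition stage and then a fragmentation stage over one saddle. The transition state was expected to sit centrally, since the forecaster thought that it balances the partly made bond against the partly broken ones.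

Now the path itself, from the reactant end. Two conventions come in here: what follows is electronic energy at B3LYP-D3(BJ)/def2-SVP in the gas phase wherever nothing else is named, with each barrier counted from the minimum at the reactant end of the path, and by bond order is meant the Wiberg bond order in the IAO basis.

The place to look on the way up is the methylene carbon and its link to the carbamate nitrogen: at 24% of the stretch of the path in which the bonds change the electronic energy at B3LYP-D3(BJ)/def2-SVP in the gas phase is 58.8 kcal/mol above the minimum at the reactant end of the path, with N8-C6 at 2.30 Å (bond order 0.12), N4-C6 at 1.45 Å (0.95), C1-N8 at 2.11 Å (0.55). As for which bond moves when, along the path N8-C6 lags behind C1-N8, and along the path N4-C6 lags behind C1-N8. The forecaster's guess that C1-N8 would stretch only after N8 had attacked C6 does not hold. At the formyl carbon itself, the blind forecast that N8-C6 would change before N4-C6 along the path finds some support: the bond orders past the top lean in its favour and put N8-C6 ahead, though not by enough on every measure for a firm call.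

Where is the top? In the calculation the transition state comes at 41% of the stretch of the path in which the bonds change. The height there comes out as a 71.5 kcal/mol barrier in electronic energy above the minimum at the reactant end of the path at B3LYP-D3(BJ)/def2-SVP in the gas phase. Recomputing the energy on the same geometry gives a 72.8 kcal/mol barrier in electronic energy above the minimum at the reactant end of the path at ωB97M-V/def2-TZVP//B3LYP-D3(BJ)/def2-SVP in the gas phase. Concerning that height, the blind forecast of 48.0 kcal/mol for the barrier in electronic energy above the minimum at the reactant end of the path at B3LYP-D3(BJ)/def2-SVP in the gas phase was 23.5 kcal/mol too low. On the location of the saddle, the blind forecast that the transition state would be central holds: judged by how far the bond changes have come, the transition state is central.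

Past the top, the thing to watch is the formyl carbon changing hands between the two nitrogens: at 75% of the stretch of the path in which the bonds change the electronic energy at B3LYP-D3(BJ)/def2-SVP in the gas phase is 50.6 kcal/mol above the minimum at the reactant end of the path, with N8-C6 at 1.50 Å (bond order 0.89), N4-C6 at 1.89 Å (0.37), C1-N8 at 2.88 Å (0.01). The blind forecast that the path would run in two stages does not hold: the path runs in one stage.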